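`N#Cc1cccc([C@@H:2]2[CH2:5][C:8](=O)[O:9]2)c1>>N#Cc1cccc([CH:2]=[CH2:5])c1.O=[C:8]=[O:9]`

`CCC[C@H:2]1[CH2:5][C:8](=O)[O:9]1>>CCC[CH:2]=[CH2:5].O=[C:8]=[O:9]`

The two reactions drawn here belong to one class: read from left to right, each is a loss of carbon dioxide from a beta-lactone ([2+2] cycloreversion to an alkene).

Both reactions share one reacting core. Each reactant is a beta-lactone: a four-membered ring of three carbons and one oxygen, with an exocyclic carbonyl oxygen on the ring carbon bonded to the ring oxygen. The labels run alike in the 3-cyanophenyl member and the propyl member: C2 is the ring carbon bearing the substituent and one hydrogen, C5 the ring methylene, C8 the carbonyl carbon and O9 the ring oxygen. The ring runs from C2 through C5, C8 and O9 back to C2. Two ring bonds break, C5-C8 and C2-O9. C5-C2 rises to a double bond, and O9-C8 rises to a double bond. The one group that is changed stands on C2, an atom of the breaking bond C2-O9: the 3-cyanophenyl member carries there a benzene ring with a cyano group at the meta position, the propyl member a straight chain of three carbons. Each reaction gives carbon dioxide, which holds C8, O9 and the carbonyl oxygen, and an alkene with its double bond between C2 and C5, where C2 still bears the group of its member.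

Both members' barriers are counted from the reactant at its lowest located minimum; no structure is optimised anew for the other kind of energy: geometries and harmonic frequencies are those of B3LYP-D3(BJ)/def2-SVP; a gap is called only where it is larger than 1.0 kcal/mol; every barrier below is computed at B3LYP-D3(BJ)/def2-SVP in the gas phase; to get the zero-point-corrected energy, the harmonic vibrations' zero-point energy is added to the electronic energy.

In electronic energy the calculation gives 34.2 kcal/mol for the 3-cyanophenyl member and 36.0 kcal/mol for the propyl member, a gap of 1.8 kcal/mol with the 3-cyanophenyl member as the lower.

In the zero-point-corrected energy, the 3-cyanophenyl member has a barrier of 31.7 kcal/mol and the propyl member one of 33.2 kcal/mol; between the two lies a gap of 1.5 kcal/mol, the 3-cyanophenyl member being the lower.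

With the change of the kind of energy the 3-cyanophenyl member's barrier moves by -2.5 kcal/mol and the propyl member's by -2.8 kcal/mol; with its sign, as the propyl member's barrier less the 3-cyanophenyl member's, the gap reads +1.8 kcal/mol and then +1.5 kcal/mol: a move of 0.3 kcal/mol.

With 196 pairs of 106 reactions of this class counted, the median size of a barrier's move is 2.5 kcal/mol, that of a gap's move 0.2 kcal/mol; 0.3 kcal/mol or less is the move of eight gaps in ten; of the 151 pairs whose gap is called in electronic energy, the order in the zero-point-corrected energy is the same in 145, the reverse in none and too close to call in 6; this pair is one of those counted.

Where a further pair of the class comes in, the estimate of the gap in the zero-point-corrected energy is the gap in electronic energy, to within 0.3 kcal/mol in eight cases of ten; a barrier by itself moves by 2.5 kcal/mol in the median, at least twice as far as a gap (0.2 kcal/mol); these numbers are on the change of the kind of energy alone, not on how true the harmonic treatment is.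

This pair's gap moves by 0.3 kcal/mol, within the allowance of 0.3 kcal/mol; the pair's order holds: the 3-cyanophenyl member has the lower barrier in electronic energy and in the zero-point-corrected energy.

How often such an estimate holds was counted on some computed cases of the class; for further cases it may hold less often.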